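Which groups sit on the reacting atoms? The step as drawn is `C/[N:6]=[C:8](\C)[O:2][c:1]1ccccc1F>>C[N:6]([C:8](C)=[O:2])[c:1]1ccccc1F`. The step drawn here, read from left to right, is a Chapman rearrangement.

What is the molecule on the left? It is an aryl imidate. C1 is a carbon of a benzene ring, and the ring carbon next to C1 on one side carries a fluorine. C1 is bonded to O2, and O2 has C8 as its second partner. C8 carries a methyl group and is double-bonded to N6. N6 carries a methyl group of its own.

What is the molecule on the right? It is an amide. N6 has three carbon partners: its methyl group, C8 and the ring carbon C1. C8 is the carbonyl carbon of an acetyl group, and O2 is its carbonyl oxygen, bonded to C8 alone.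

Does anything enter or leave? Each side is one neutral molecule, and the two hold the same atoms, with no formal charge on either side.

Which bonds change? C1, with its ring, passes from O2 to N6: the C1-N6 bond forms and the C1-O2 bond breaks. O2-C8 rises to a double bond, and C8-N6 drops to a single bond.

All energies are electronic energies in the gas phase; reaction energies are differences between the reactant and the product, each at its lowest located minimum; both levels are run on one set of geometries, from B3LYP-D3(BJ)/def2-SVP. At B3LYP-D3(BJ)/def2-SVP this step's reaction energy is -21.9 kcal/mol; at B3LYP-D3(BJ)/def2-TZVP it is -20.3 kcal/mol; that is a shift of +1.6 kcal/mol. For this class (151 counted steps), the same change of level shifts the reaction energy by +1.0 kcal/mol in the median, by +0.2 kcal/mol to +1.6 kcal/mol in eight of ten; among those counted, this step lies at the upper end of that span. For a further step in this class, the class's rule gives that step's reaction energy at B3LYP-D3(BJ)/def2-TZVP as the one at B3LYP-D3(BJ)/def2-SVP plus 1.0 kcal/mol, usually to within 0.8 kcal/mol (how far that span reaches from its median); that margin is on the change of level alone. For this step the rule yields -21.9 kcal/mol plus 1.0 kcal/mol, that is -20.9 kcal/mol; the calculation at B3LYP-D3(BJ)/def2-TZVP has -20.3 kcal/mol; the difference, 0.6 kcal/mol, is inside the margin.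

How often such an estimate holds was counted on some computed cases of the class; for further cases it may hold less often.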